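`[CH2:2]=[N+:6]=[N-:1].CCO[C:9]#[CH:4]>>CCO[C:9]1=[CH:4][CH2:2][N:6]=[N:1]1`

`[CH2:2]=[N+:6]=[N-:1].O=[N+]([O-])c1ccc([C:9]#[CH:4])cc1>>O=[N+]([O-])c1ccc([C:9]2=[CH:4][CH2:2][N:6]=[N:1]2)cc1`

The two reactions shown share their class: either one, taken from left to right as drawn, is a 1,3-dipolar cycloaddition of a diazo compound to an alkyne.

The single change between the two structures is the group on C9: the ethoxy member has an ethoxy group there, the 4-nitrophenyl member a 4-nitrophenyl group. The left-hand side of each reaction holds two molecules. One is the same diazo compound in both, a chain of C2, N6 and N1 with a positive formal charge on N6 and a negative one on N1. The other is a terminal alkyne, with the triple bond C4-C9, a hydrogen on C4 and the varied group on C9. The right-hand side of each reaction holds one molecule, with a five-membered ring of C9, C4, C2, N6 and N1 and no formal charges in that ring. Two bonds are new there, C2-C4 and N1-C9. The triple bond C4-C9 is gone, and a double bond stands between these atoms. C2-N6 drops to a single bond. On both sides the varied group stands directly on C9, an atom whose bonds change: on the left-hand side an alkyne carbon, on the right-hand side the ring carbon bonded to N1 and C4. The ethoxy group is attached through its oxygen, the 4-nitrophenyl group through a ring carbon, with the nitro group on the opposite carbon of that benzene ring.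

The level B3LYP-D3(BJ)/def2-SVP and electronic energy are common to the four reaction energies; which member has the lower, that is the more negative, reaction energy is said only for differences above 1.0 kcal/mol; right-hand side less left-hand side, taken between the separate, relaxed molecules of the two sides: that is either member's reaction energy; structures are not part of the comparison: reactants and products are the gas-phase ones in both media.

In the gas phase the ethoxy member shows a reaction energy of -64.1 kcal/mol, the 4-nitrophenyl member one of -56.4 kcal/mol; the two differ by 7.7 kcal/mol, with the ethoxy member the lower.

For the reaction energy in a conductor-like polarizable continuum model of acetonitrile the calculation returns -63.6 kcal/mol for the ethoxy member and -58.0 kcal/mol for the 4-nitrophenyl member: a difference of 5.6 kcal/mol, and the ethoxy member lies lower.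

The 4-nitrophenyl member's reaction energy less the ethoxy member's equals the energy of an exchange on paper, in which the 4-nitrophenyl member's reaction runs forwards and the ethoxy member's backwards.

The shifts from the gas phase to the conductor-like model of acetonitrile are +0.5 kcal/mol (the ethoxy member) and -1.6 kcal/mol (the 4-nitrophenyl member); with its sign, the difference is +7.7 kcal/mol before and +5.6 kcal/mol after the change, 2.1 kcal/mol apart.

The count for this class covers 329 pairs built from 315 reactions: this change of medium shifts a reaction energy by 1.0 kcal/mol and the difference within a pair by 0.6 kcal/mol, median sizes; in eight pairs out of ten the difference changes by at most 1.6 kcal/mol; a lower member is named in the gas phase in 261 pairs; in the conductor-like model of acetonitrile that member stays lower in 227, gives way in none, and the call is too close in 34; this pair is part of that count.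

If the pair is a new one of this class, the difference in the gas phase serves as the estimate in the conductor-like model of acetonitrile, to within 1.6 kcal/mol eight times out of ten; in 227 of the 261 ranked pairs the lower member stays the same; one reaction energy alone shifts by 1.0 kcal/mol in the median, more than the 0.6 kcal/mol of a difference but short of double; agreement between the two settings is counted; the accuracy of the continuum model is a separate matter.

In this pair the difference changes by 2.1 kcal/mol, outside the rule's 1.6 kcal/mol; and the ethoxy member keeps the lower reaction energy from the gas phase to the conductor-like model of acetonitrile.

How often such an estimate holds was counted on some computed cases of the class; for further cases it may hold less often.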